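`O=[C:9]1[CH:4]=[C:6](Cl)[C@@H:8]1F>>O=[C:9]=[CH:4]/[C:6](Cl)=[CH:8]\F`

`CC(C)(C)[C@@H:8]1[C:9](=O)[CH:4]=[C:6]1Cl>>CC(C)(C)/[CH:8]=[C:6](/Cl)[CH:4]=[C:9]=O`

The two reactions shown share their class: either one, taken from left to right as drawn, is an electrocyclic ring opening of a cyclobutenone to a vinylketene.

The single change between the two structures is the group on C8: a fluorine atom in the fluoro member, a tert-butyl group in the tert-butyl member. The left-hand side of each reaction is a four-membered ring with a ketone carbonyl and a ring double bond. The right-hand side is an open chain of the same four carbons, with a ketene at one end. What is gone on the right-hand side is the ring bond between C9 and C8: C9-C8 breaks, and these two atoms share no bond in the product. No bond forms between atoms that were unbonded on the left. Along the chain, C9-C4 rises to a double bond, which leaves C9 doubly bonded to both oxygen and C4. C6-C8 rises to a double bond. C4-C6 drops to a single bond. These changes are the same in both reactions. On the left-hand side the changed group stands on C8, the ring carbon bonded to C9 and C6, and C8 is itself an atom whose bonds change. On the right-hand side it stands on C8 again, now the alkene carbon at the other end of the chain from the ketene.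

Either member's reaction energy is a difference between the reactant and the product, each at its lowest located minimum: right-hand side less left-hand side; only the kind of energy changes; level and medium stay B3LYP-D3(BJ)/def2-SVP and the gas phase; neither kind of energy has structures of its own: structures and harmonic frequencies are those of B3LYP-D3(BJ)/def2-SVP; lower means more negative or less positive, and a lower member is named only where the two differ by more than 1.0 kcal/mol; the conditions behind a free energy are an ideal gas at 1 atm for each molecule, and 298.15 K. The fluoro member has a reaction energy of -5.4 kcal/mol in electronic energy, the tert-butyl member one of 1.5 kcal/mol: the fluoro member is lower in reaction energy by 6.9 kcal/mol. The fluoro member's reaction energy in free energy amounts to -7.2 kcal/mol, the tert-butyl member's to -0.7 kcal/mol; the fluoro member's reaction energy is the lower of the two, by 6.5 kcal/mol. Subtracting the fluoro member's reaction energy from the tert-butyl member's gives the energy of a formal exchange: the tert-butyl member's reaction forwards, the fluoro member's backwards. From electronic energy to free energy, -1.8 kcal/mol is the shift of the fluoro member's reaction energy and -2.2 kcal/mol that of the tert-butyl member's; that takes the difference from +6.9 kcal/mol to +6.5 kcal/mol: a change of 0.4 kcal/mol. From 256 reactions of this class 275 pairs were formed and counted: 0.5 kcal/mol is the median size of a difference's change, 2.0 kcal/mol that of a reaction energy's shift; in eight pairs out of ten the change is 1.0 kcal/mol or less; a lower member is named in electronic energy in 198 pairs; in free energy that member stays lower in 188, gives way in none, and the call is too close in 10; that count includes this pair. Looking ahead to the next pair of this class, take the difference in free energy to be its value in electronic energy: within 1.0 kcal/mol of that value eight times out of ten; in 188 of the 198 ranked pairs the lower member stays the same; the 0.5 kcal/mol of a difference compares with 2.0 kcal/mol for a reaction energy on its own: at least double; the 1.0 kcal/mol reflects how the differences scatter, not how accurate the harmonic treatment is. Held against that rule, this pair's difference changes by 0.4 kcal/mol, within the rule's 1.0 kcal/mol; in electronic energy as in free energy, the lower reaction energy belongs to the fluoro member.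

How often such an estimate holds was counted on some computed cases of the class; for further cases it may hold less often.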